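Which bonds of this bridged molecule come apart, and what stands on each side of the arrow?

Start with the groups on the reacting atoms, in the reaction as drawn: `COC(=O)[C@:1]12[C@@](C)(C(F)(F)F)C[C@H:5]([CH:2]=[CH:7]1)[O:6][C:4]2=O>>COC(=O)[C:1]1=[CH:7][CH:2]=[CH:5]C[C@]1(C)C(F)(F)F.O=[C:4]=[O:6]`. C1 carries the methyl ester group, and the unlabelled carbon bonded to it carries a methyl group and a trifluoromethyl group. C5 carries one hydrogen and a methylene group, and that methylene group is bonded to the same unlabelled carbon. C7 and C2 each carry one hydrogen, and C4 carries a carbonyl oxygen.

As drawn, from left to right, this step is a retro-Diels-Alder loss of carbon dioxide from the bicyclic adduct of a 2-pyrone and an alkene.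

On the left stands one molecule, with C1 and C5 as its bridgeheads and three bridges of two atoms each between them. One bridge is C7 and C2, drawn with a double bond. A second is C4 and O6, with C4 on C1 and O6 on C5. The third is the pair of carbons already met, the methylene group and its substituted neighbour.

On the right stand two molecules. One is carbon dioxide, `O=[C:4]=[O:6]`, made up of C4, O6 and the carbonyl oxygen of C4. The other is the cyclohexadiene `COC(=O)[C:1]1=[CH:7][CH:2]=[CH:5]C[C@]1(C)C(F)(F)F`, whose ring has six carbon atoms. Two bonds break: C1-C4 and C5-O6. C1-C7 rises to a double bond, and C2-C5 rises to a double bond. C7-C2 drops to a single bond. O6-C4 rises to a double bond.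

Each reaction energy is taken between the separate, relaxed molecules of the two sides; the two levels differ in how the energy is computed, not in the structures: the geometries are those of B3LYP-D3(BJ)/def2-SVP; all energies are electronic energies in the gas phase. The reaction energy of this step is -18.2 kcal/mol at B3LYP/def2-SVP, -10.3 kcal/mol at B3LYP-D3(BJ)/def2-SVP, a shift of +7.9 kcal/mol. Over 384 counted steps of this class, the shift has its median at +6.2 kcal/mol; +5.5 kcal/mol to +7.2 kcal/mol holds eight of ten; this step, one of those counted, lies over that span. For a further step of this class, the estimate of the reaction energy at B3LYP-D3(BJ)/def2-SVP is the value at B3LYP/def2-SVP plus 6.2 kcal/mol; 1.0 kcal/mol is the margin, as far as that span reaches from the median; what the margin covers is the shift's spread among the counted steps, not the error of either level. On this step: -18.2 kcal/mol plus 6.2 kcal/mol gives -12.0 kcal/mol; the value computed at B3LYP-D3(BJ)/def2-SVP is -10.3 kcal/mol; the difference, 1.7 kcal/mol, is outside the margin.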